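We begin with what sits on the reacting atoms in `C[C:8]([OH:4])([NH:10][C:2](O)=[O:9])[CH3:5]>>C[C:8](=[O:4])[NH:10][C:2](O)([OH:9])[CH3:5]`. C8 carries a hydroxyl group, O4 with its H4, and two methyl groups, one of them C5. N10 joins C8 to C2, and C2 carries a second hydroxyl group and the carbonyl oxygen O9.

Now we compare the two sides of the board. C2-C5 and O9-H4 form, while C5-C8 and O4-H4 break. C8-O4 rises to a double bond and C2-O9 drops to a single bond. So the methyl group C5 moves from C8 to C2, and H4 moves from O4 to O9. On the right, C8 is a carbonyl carbon bound to N10, and C2 carries two hydroxyl groups.

What would we expect from these structures alone? The forecaster reasoned that moving a saturated methyl carbon would be the expensive part. It argued that a methyl group would offer no lone pair or pi system to a bridged arrangement. The forecaster expected a barrier above those of ordinary proton transfers. The forecaster reasoned that heavy-atom motion would dominate. It expected C5-C8 to change before O4-H4, with H4 moving to O9 once the methyl group had committed. It pictured a central transition state, with the methyl group midway between C8 and C2. It expected a path in two stages, with methyl migration first and proton relay second.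

Now we walk along the path from the reactant end. Barriers are counted from the minimum at the reactant end of the path; unless something else is named they are given in electronic energy, in the gas phase, at B3LYP-D3(BJ)/def2-SVP. The bond orders are of Wiberg's kind, in the IAO basis and the charges are IAO charges. We start by looking at O4-H4 and C5-C8. 1% into the stretch of the path in which the bonds change, the electronic energy at B3LYP-D3(BJ)/def2-SVP in the gas phase stands at 28.6 kcal/mol above the minimum at the reactant end of the path; C2-C5 is 2.54 Å long (bond order 0.00), O9-H4 is 1.70 Å long (0.10), C5-C8 is 1.74 Å long (0.92), O4-H4 is 0.98 Å long (0.76).

Where does the transition state lie? The transition state lies at 57% of the stretch of the path in which the bonds change. There we look again at H4 between O4 and O9, and at C5 between C8 and C2. 57% into the stretch of the path in which the bonds change, the electronic energy at B3LYP-D3(BJ)/def2-SVP in the gas phase stands at 86.4 kcal/mol above the minimum at the reactant end of the path; C2-C5 is 2.27 Å long (bond order 0.28), O9-H4 is 1.06 Å long (0.61), C5-C8 is 2.23 Å long (0.35), O4-H4 is 1.48 Å long (0.23). At 57% of that stretch the path is not yet at its end: the energy there lies 79.4 kcal/mol above the minimum at the product end of the path. The step carries a 7.0 kcal/mol reaction energy in electronic energy between the minima at the two ends of the path at B3LYP-D3(BJ)/def2-SVP in the gas phase.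

How high is the barrier? The calculation gives a 90.3 kcal/mol barrier in electronic energy above the minimum at the reactant end of the path at ωB97M-V/def2-TZVP//B3LYP-D3(BJ)/def2-SVP in the gas phase. Its counterpart is an 86.4 kcal/mol barrier in electronic energy above the minimum at the reactant end of the path at B3LYP-D3(BJ)/def2-SVP in the gas phase. The blind forecast of 63.0 kcal/mol for the barrier in electronic energy above the minimum at the reactant end of the path at B3LYP-D3(BJ)/def2-SVP in the gas phase lies 23.4 kcal/mol under the calculated value.

Which bonds move in what order? Along the path O4-H4 changes before C2-C5, and along the path O4-H4 and O9-H4 change together. The blind forecast that the path would run in two stages does not hold: along the path the bonds change in one stage. Concerning the sequence, the forecast that C5-C8 would change before O4-H4 along the path has the bond orders leaning against it: at the transition state they put O4-H4 ahead, though the lead is not wide enough on every measure for a firm call. As for the place of the saddle point, the blind forecast that the transition state would be central does not hold: judged by how far the bond changes have come at the transition state, 64% on average (under 40% early, over 60% late), the transition state is late; the per cent of the stretch says where it lies on the way, which is another measure.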